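Four bonds have to be settled in `C[C:6]1=[CH:5][CH:7]=[C:10](c2ccoc2)[CH2:3][CH2:13]1.[CH:8]#[CH:9]>>C[c:6]1[cH:5][cH:7][c:10](-c2ccoc2)[cH:3][cH:13]1.[CH2:8]=[CH2:9]`: H3-C3 and C13-H13 break, H3-C8 and H13-C9 form. The step drawn here, read from left to right, is a transfer of two hydrogens from a cyclohexadiene to an alkyne, drawn as one step.

Let us read the left side slowly. The ring of `C[C:6]1=[CH:5][CH:7]=[C:10](c2ccoc2)[CH2:3][CH2:13]1` has six carbons. Going round it we meet C6, C5, C7, C10, C3 and C13. C6 carries a methyl group and C10 carries a furan ring. The drawing puts double bonds at C6-C5 and C7-C10, and C3 and C13 are neighbouring saturated carbons, each holding two hydrogens, H3 on C3 and H13 on C13 among them. The alkyne `[CH:8]#[CH:9]` has its triple bond between C8 and C9, with one hydrogen on each carbon.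

On the right, the ring has become the benzene ring of `C[c:6]1[cH:5][cH:7][c:10](-c2ccoc2)[cH:3][cH:13]1`, with the methyl group and the furan ring on opposite corners. The alkyne has become `[CH2:8]=[CH2:9]`, whose C8 and C9 are joined by a double bond and hold H3 and H13. The travellers are hydrogens: H3 passes from C3 to C8, H13 passes from C13 to C9.

Before we put numbers on these atoms, we fix our terms. What follows is electronic energy at B3LYP-D3(BJ)/def2-SVP in the gas phase, with each barrier counted from the complex of the two partners, wherever nothing else is named. By bond order is meant the Wiberg bond order in the IAO basis.

Now look at H3 and H13, with C8 and C9 on the one side and C3 and C13 on the other. 26% into the stretch of the path in which the bonds change, the electronic energy at B3LYP-D3(BJ)/def2-SVP in the gas phase stands at 19.8 kcal/mol above the complex of the two partners; H3-C8 is 1.75 Å long (bond order 0.10), H13-C9 is 1.75 Å long (0.10), H3-C3 is 1.12 Å long (0.83), C13-H13 is 1.12 Å long (0.82).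

Where on the path does the transition state lie? The transition state lies at 49% of the stretch of the path in which the bonds change. How high does the path stand at that point? The calculation gives a 26.9 kcal/mol barrier above the complex of the two partners, in electronic energy at B3LYP-D3(BJ)/def2-SVP in the gas phase. Beside it we write a 36.4 kcal/mol barrier above the complex of the two partners, in electronic energy at ωB97M-V/def2-TZVP//B3LYP-D3(BJ)/def2-SVP in the gas phase.

Take the four bonds at that saddle point: how far along in their change do they stand? At the transition state the four forming and breaking bonds stand, on average, at 35% of their change in bond order; under 40% counts as early and over 60% as late, so it is early; the per cent of the stretch measures something else, the place on the way.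

Now the carbons of the alkyne, C8 and C9: do H3-C8 and H13-C9 change one after the other, or as a pair? Along the path H13-C9 and H3-C8 change together. And on the ring, do C13-H13 and H3-C3 change one after the other, or as a pair? Along the path C13-H13 and H3-C3 change together. Along the path the bonds change in one stage.

Let us go back to H3 and H13 once more, looking at them from C8 and C9. 97% into the stretch of the path in which the bonds change, the electronic energy at B3LYP-D3(BJ)/def2-SVP in the gas phase stands at 29.1 kcal/mol below the complex of the two partners; H3-C8 is 1.09 Å long (bond order 0.90), H13-C9 is 1.09 Å long (0.90), H3-C3 is 1.83 Å long (0.05), C13-H13 is 1.84 Å long (0.05). At 97% of that stretch the path is not yet at its end: the energy there lies 22.0 kcal/mol above the minimum at the product end of the path. For the whole step the calculation finds a -51.1 kcal/mol reaction energy between the minima at the two ends of the path, in electronic energy at B3LYP-D3(BJ)/def2-SVP in the gas phase.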